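A: The forecaster thought at once of a shift of the vinyl group from nitrogen to oxygen. Here is the reactant, `[H]/N=C(/N)[N@@H+:1]([O-:9])[CH:3]=C`. N1 is drawn with a positive formal charge and carries a hydrogen, the guanidine carbon, the vinyl carbon C3 and O9, which is drawn with a negative formal charge.

B: And the product?

A: `[H]/N=C(/N)[NH:1][O:9][CH:3]=C`. Both formal charges are gone. The bond N1-C3 breaks and the bond C3-O9 forms. N1 and O9 are bonded to each other in both drawn structures, so N1, O9 and C3 make up a ring of three atoms at the transition state.

B: How did the forecaster get from there to a barrier?

A: The forecaster reasoned that a migration over three centres across the nitrogen-oxygen bond is geometrically demanding. It expected such a shift to be slow for that reason. The forecaster argued that the pi system of the vinyl group could interact with both heteroatoms during the shift, and it expected this to ease the path. The forecaster thought that the guanidine unit on N1 would help as the positive charge is relieved. Its barrier was a guess built from that cost and those two helps.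

B: What about the geometry of the saddle point?

A: The forecaster pictured C3 roughly midway between N1 and O9. It expected both partial bonds to be long, with lengths close to each other. The forecaster reasoned that the large driving force would tilt the transition state toward the reactant, but it judged that the tight ring would force the two partial bonds to be alike. The forecaster concluded that the transition state would be central.

B: Good. Start with the lengths, then. Where does the breaking bond begin?

A: The optimised structures show an N1-C3 distance of 1.48 Å at the reactant end of the path and an N1-C3 distance of 1.61 Å at the transition state.

B: Set against what was forecast?

A: For this bond, the forecast of 1.85 Å for N1-C3 was 0.24 Å too long.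

B: Now the other side of the ring, the bond to oxygen.

A: The saddle point has a C3-O9 distance of 1.67 Å, and the path ends with a C3-O9 distance of 1.37 Å at the product end of the path. The blind forecast of 1.95 Å for C3-O9 at the transition state was 0.28 Å too long.

B: Lengths are one gauge. What do the bond orders and charges say, and how are they defined?

A: A word on definitions: the bond orders are of Wiberg's kind, in the IAO basis and the charges are IAO charges, at B3LYP-D3(BJ)/def2-SVP. The analysis finds a C3-O9 bond order of 0.51 at the transition state and an N1-C3 bond order of 0.63.

B: As shares of the whole change?

A: C3-O9 has made 46% of its change in bond order, and N1-C3 has made 32% of its change in bond order. On average the two forming and breaking bonds stand at 39% of their change in bond order.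

B: Do the charges on oxygen move along with that?

A: The oxygen appears as O9 with a charge of -0.65 e at the reactant end of the path and as O9 with a charge of -0.45 e at the transition state. The nitrogen appears as N1 with a charge of 0.12 e at the reactant end of the path and as N1 with a charge of -0.03 e at the transition state.

B: Is there any intermediate along the way?

A: The path runs in one stage.

B: Then where does the saddle point lie on that path?

A: On its position, the blind forecast that the transition state would be central does not hold: the saddle point is early.

B: That leaves the energies. Under which convention?

A: Throughout, what follows is electronic energy at M06-2X/def2-TZVP on geometries from B3LYP-D3(BJ)/def2-SVP in the gas phase wherever nothing else is named, with each barrier counted from the minimum at the reactant end of the path. Across the whole step the calculation gives a -23.3 kcal/mol reaction energy in electronic energy between the minima at the two ends of the path at M06-2X/def2-TZVP//B3LYP-D3(BJ)/def2-SVP in the gas phase.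

B: And how high is the climb to the three-membered ring?

A: The shift has a barrier in electronic energy above the minimum at the reactant end of the path at M06-2X/def2-TZVP//B3LYP-D3(BJ)/def2-SVP in the gas phase that comes to 34.6 kcal/mol.

B: Against the forecast?

A: As to the height, the blind forecast of 28.0 kcal/mol for the barrier in electronic energy above the minimum at the reactant end of the path at M06-2X/def2-TZVP//B3LYP-D3(BJ)/def2-SVP in the gas phase was 6.6 kcal/mol too low.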